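`CO/[CH:2]=[CH:6]/[CH:9]=[O:5].CC(C)O[CH:8]=[CH2:1]`

The bonds to make are C2-C1 and O5-C8, and the drawing shows where they sit: `CO/[CH:2]=[CH:6]/[CH:9]=[O:5].CC(C)O[CH:8]=[CH2:1]>>CO[C@H:2]1[CH:6]=[CH:9][O:5][C@@H:8](OC(C)C)[CH2:1]1`. The step drawn here, read from left to right, is a hetero-Diels-Alder reaction of a heterodiene with an alkene. C2 carries the methoxy group, C9 is the aldehyde carbon with O5 on it, C8 carries the isopropoxy group and C1 is the methylene end. The new ring in the product is made of C2, C6, C9, O5, C8 and C1, six atoms in all. Along the way C2-C6 drops to a single bond, C9-O5 drops to a single bond, C1-C8 drops to a single bond and C6-C9 rises to a double bond.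

Anyone planning this reaction has two questions. How high is the climb from the two separate molecules, and how far does that number differ from level to level? The saddle point and the minima on both sides were optimised at B3LYP-D3(BJ)/def2-SVP, and every other level is a single point on those structures. At the saddle point the reacting atoms form a ring of six atoms, and its shape is endo.

For the energies, energies are given in electronic energy at B3LYP-D3(BJ)/def2-SVP in the gas phase and a barrier is counted from the separated molecules, unless something else is named. The level of the optimisation itself gives a barrier of 14.5 kcal/mol above the separated molecules, in electronic energy at B3LYP-D3(BJ)/def2-SVP in the gas phase. The first single point changes both functional and basis set and comes to a barrier of 16.6 kcal/mol above the separated molecules, in electronic energy at M06-2X/6-31G(d)//B3LYP-D3(BJ)/def2-SVP in the gas phase. A second basis set with that functional gives a barrier of 19.0 kcal/mol above the separated molecules, in electronic energy at M06-2X/6-311+G(d,p)//B3LYP-D3(BJ)/def2-SVP in the gas phase. A third basis set brings a barrier of 20.6 kcal/mol above the separated molecules, in electronic energy at M06-2X/def2-TZVP//B3LYP-D3(BJ)/def2-SVP in the gas phase. Another functional, on the basis set of the optimisation, comes to a barrier of 12.3 kcal/mol above the separated molecules, in electronic energy at PBE0-D3(BJ)/def2-SVP//B3LYP-D3(BJ)/def2-SVP in the gas phase. The remaining functional gives a barrier of 20.1 kcal/mol above the separated molecules, in electronic energy at ωB97M-V/def2-TZVP//B3LYP-D3(BJ)/def2-SVP in the gas phase.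

Now the far end of the path, with the product set against the two reactants. The level of the optimisation gives a reaction energy of -23.4 kcal/mol between the separate, relaxed molecules of the two sides, in electronic energy at B3LYP-D3(BJ)/def2-SVP in the gas phase. The first single point comes to a reaction energy of -30.5 kcal/mol between the separate, relaxed molecules of the two sides, in electronic energy at M06-2X/6-31G(d)//B3LYP-D3(BJ)/def2-SVP in the gas phase. The second basis set gives a reaction energy of -25.6 kcal/mol between the separate, relaxed molecules of the two sides, in electronic energy at M06-2X/6-311+G(d,p)//B3LYP-D3(BJ)/def2-SVP in the gas phase. The third brings a reaction energy of -24.7 kcal/mol between the separate, relaxed molecules of the two sides, in electronic energy at M06-2X/def2-TZVP//B3LYP-D3(BJ)/def2-SVP in the gas phase. The next functional comes to a reaction energy of -31.4 kcal/mol between the separate, relaxed molecules of the two sides, in electronic energy at PBE0-D3(BJ)/def2-SVP//B3LYP-D3(BJ)/def2-SVP in the gas phase. The remaining one gives a reaction energy of -25.2 kcal/mol between the separate, relaxed molecules of the two sides, in electronic energy at ωB97M-V/def2-TZVP//B3LYP-D3(BJ)/def2-SVP in the gas phase.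

What is each barrier worth against the level of the optimisation? Taking the levels in the same sequence, from B3LYP-D3(BJ)/def2-SVP to M06-2X/6-31G(d)//B3LYP-D3(BJ)/def2-SVP the barrier, counted from the separated molecules, rises by 2.1 kcal/mol; both barriers are in electronic energy in the gas phase. With the second basis set, from B3LYP-D3(BJ)/def2-SVP to M06-2X/6-311+G(d,p)//B3LYP-D3(BJ)/def2-SVP the barrier, counted from the separated molecules, rises by 4.5 kcal/mol; both barriers are in electronic energy in the gas phase. With the third, from B3LYP-D3(BJ)/def2-SVP to M06-2X/def2-TZVP//B3LYP-D3(BJ)/def2-SVP the barrier, counted from the separated molecules, rises by 6.1 kcal/mol; both barriers are in electronic energy in the gas phase. Turning to the next functional, from B3LYP-D3(BJ)/def2-SVP to PBE0-D3(BJ)/def2-SVP//B3LYP-D3(BJ)/def2-SVP the barrier, counted from the separated molecules, falls by 2.2 kcal/mol; both barriers are in electronic energy in the gas phase. For the remaining one, from B3LYP-D3(BJ)/def2-SVP to ωB97M-V/def2-TZVP//B3LYP-D3(BJ)/def2-SVP the barrier, counted from the separated molecules, rises by 5.6 kcal/mol; both barriers are in electronic energy in the gas phase.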